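`FC(F)(F)[C:4]([CH:9]=[CH2:8])=[CH2:6].c1cc(C[CH:3]=[O:2])co1`

I start with what is drawn. C4 carries the trifluoromethyl group. C4 is bonded to C6, a methylene end, and to C9, which is double-bonded to the methylene end C8. C3 is an aldehyde carbon, double-bonded to O2, and it carries a methylene group joined to a furan ring. The reaction I have to work through is `FC(F)(F)[C:4]([CH:9]=[CH2:8])=[CH2:6].c1cc(C[CH:3]=[O:2])co1>>FC(F)(F)[C:4]1=[CH:9][CH2:8][O:2][C@H:3](Cc2ccoc2)[CH2:6]1`. As drawn, from left to right, this step is a hetero-Diels-Alder reaction of a diene with a heterodienophile. I count two bonds that must form, C6-C3 and C8-O2. C3-O2 drops to a single bond. C6-C4 and C9-C8 each drop to a single bond, and C4-C9 rises to a double bond. The product ring has six atoms: O2, C3, C6, C4, C9 and C8. The transition state is exo, with its reacting atoms in a ring of six.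

How high should the barrier be? The forecaster reasoned that the trifluoromethyl group on C4 would draw electron density from the diene and make it a poorer partner. It reasoned that the carbonyl group of an aldehyde would be sluggish with no acid to activate it. The forecaster judged the partners mismatched, and it expected the step to struggle with no catalyst.

And the reaction energy? The forecaster reasoned that two pi bonds would be traded for two sigma bonds. It expected the conjugation of the diene to be lost, and it thought the trifluoromethyl group on the remaining alkene would add little.

I need numbers now, so I fix the convention. Energies are given in electronic energy at ωB97M-V/def2-TZVP//B3LYP-D3(BJ)/def2-SVP in the gas phase and a barrier is counted from the separated molecules, unless something else is named. The climb to the saddle point is a barrier of 24.5 kcal/mol in electronic energy above the separated molecules at ωB97M-V/def2-TZVP//B3LYP-D3(BJ)/def2-SVP in the gas phase. The blind forecast of 28.0 kcal/mol for the barrier in electronic energy above the separated molecules at ωB97M-V/def2-TZVP//B3LYP-D3(BJ)/def2-SVP in the gas phase proved 3.5 kcal/mol too high.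

I commit to that figure and go through the kinds of energy. Zero-point energy is the next term, and I land on a barrier of 26.4 kcal/mol in electronic energy with zero-point energy above the separated molecules at ωB97M-V/def2-TZVP//B3LYP-D3(BJ)/def2-SVP in the gas phase. Enthalpy comes after that, with a barrier of 25.6 kcal/mol in enthalpy above the separated molecules at ωB97M-V/def2-TZVP//B3LYP-D3(BJ)/def2-SVP in the gas phase. I move to free energy and write down a barrier of 39.1 kcal/mol in free energy (harmonic, 1 atm) above the separated molecules at ωB97M-V/def2-TZVP//B3LYP-D3(BJ)/def2-SVP in the gas phase. The treatment of low modes after Grimme gives each vibration an entropy between that of a harmonic oscillator and that of a free rotor, closer to the rotor the softer the vibration, while zero-point energy and enthalpy stay harmonic. That treatment brings a barrier of 40.6 kcal/mol in free energy (low modes after Grimme, 1 atm) above the separated molecules at ωB97M-V/def2-TZVP//B3LYP-D3(BJ)/def2-SVP in the gas phase. I switch the standard state and note a barrier of 37.2 kcal/mol in free energy (harmonic, 1 M) above the separated molecules at ωB97M-V/def2-TZVP//B3LYP-D3(BJ)/def2-SVP in the gas phase. With the low modes treated as well, I settle on a barrier of 38.7 kcal/mol in free energy (low modes after Grimme, 1 M) above the separated molecules at ωB97M-V/def2-TZVP//B3LYP-D3(BJ)/def2-SVP in the gas phase.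

Now I follow the step to its end. The path closes with a reaction energy that comes to -23.1 kcal/mol in electronic energy between the minima at the two ends of the path at B3LYP-D3(BJ)/def2-SVP in the gas phase. The same minima show a reaction energy that comes to -25.5 kcal/mol in electronic energy between the minima at the two ends of the path at ωB97M-V/def2-TZVP//B3LYP-D3(BJ)/def2-SVP in the gas phase. The separated molecules show a reaction energy that comes to -31.3 kcal/mol in electronic energy between the separate, relaxed molecules of the two sides at ωB97M-V/def2-TZVP//B3LYP-D3(BJ)/def2-SVP in the gas phase. The blind forecast of -18.0 kcal/mol for the reaction energy in electronic energy between the separate, relaxed molecules of the two sides at ωB97M-V/def2-TZVP//B3LYP-D3(BJ)/def2-SVP in the gas phase proved 13.3 kcal/mol too high.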